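`C[N+:8](=[CH2:3])[CH-:9]/[CH:2]=[C:1](/c1ccc(Cl)cc1)[CH3:5]`

C1 carries two groups besides its double bond to C2: a chlorophenyl ring and the methyl carbon C5, which holds H5. C2 bears one hydrogen and is joined to C9, a carbon with one hydrogen and the formal negative charge. C9 is bonded to N8, the formally positive nitrogen, which also carries a methyl group and a double bond to the methylene carbon C3. The reaction as drawn is `C[N+:8](=[CH2:3])[CH-:9]/[CH:2]=[C:1](/c1ccc(Cl)cc1)[CH3:5]>>C[N:8]([CH3:3])/[CH:9]=[CH:2]\[C:1](c1ccc(Cl)cc1)=[CH2:5]`. As drawn, from left to right, this step is a [1,6] shift of hydrogen from a methyl group, cis to the dipole on the far carbon of the vinyl group, to the methylene end of a vinyl azomethine ylide, giving an N-methyl-1-aminodiene.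

The chain C5, C1, C2, C9, N8, C3 links the carbon that gives up H5 to the carbon that takes it up. H5-C5 breaks and H5-C3 forms in the same step. C5-C1 rises to a double bond, and so does C2-C9. C1-C2 drops to a single bond, and so does N8-C3. H5 is the one atom that changes its partner in the drawing; every other change turns a single bond into a double bond or the reverse, between atoms that stay joined. N8 loses its formal positive charge and C9 its formal negative charge, so the product as drawn carries no formal charges. C3 ends as a second methyl group on N8, and C5 as a methylene end on C1.

Three things stay open: where the transition state lies on the path, how far the bond changes have come there, and how high it stands. Throughout, the level is B3LYP-D3(BJ)/def2-SVP in the gas phase, the energies are given in electronic energy and a barrier is counted from the minimum at the reactant end of the path, unless something else is named. By bond order is meant the Wiberg bond order in the IAO basis, by charge the IAO charge. The path runs in one stage.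

The atom to watch is H5, with its bonds to C5 and C3: the point at 2% of the stretch of the path in which the bonds change has an electronic energy at B3LYP-D3(BJ)/def2-SVP in the gas phase of 0.8 kcal/mol above the minimum at the reactant end of the path, with 1.90 Å for H5-C3 (bond order 0.11), 1.13 Å for H5-C5 (0.83). Where does the transition state lie on this stretch? 40% of the stretch of the path in which the bonds change lies before the transition state. How far have the bond changes come there? Judged by how far the bond changes have come at the transition state, 34% on average (under 40% early, over 60% late), the transition state is early; the per cent of the stretch says where it lies on the way, which is another measure. How high does the transition state stand? The calculation finds a barrier of 3.2 kcal/mol at B3LYP-D3(BJ)/def2-SVP in the gas phase, in electronic energy, above the minimum at the reactant end of the path. Beside it stands a barrier of 5.1 kcal/mol at ωB97M-V/def2-TZVP//B3LYP-D3(BJ)/def2-SVP in the gas phase, in electronic energy, above the minimum at the reactant end of the path.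

The bonds to look at again are H5-C3 and H5-C5: the point at 75% of the stretch of the path in which the bonds change has an electronic energy at B3LYP-D3(BJ)/def2-SVP in the gas phase of 10.6 kcal/mol below the minimum at the reactant end of the path, with 1.12 Å for H5-C3 (bond order 0.83), 1.76 Å for H5-C5 (0.11). The path goes on beyond the point at 75% of that stretch: the energy there is still 9.8 kcal/mol above the minimum at the product end of the path. The step has a -20.4 kcal/mol reaction energy at B3LYP-D3(BJ)/def2-SVP in the gas phase, in electronic energy, between the minima at the two ends of the path.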